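In `c1ccc(O[C@@H:6]([C:4]#[CH:5])[O:1][CH:8]=[CH2:9])cc1` the carbon C6 bears four different partners: a phenoxy group, a hydrogen, the ethynyl unit made of C4 and C5, and the oxygen O1 of a vinyl ether whose carbons are C8 and C9. The chain C9, C8, O1, C6, C4, C5 thus links a terminal alkene carbon to a terminal alkyne carbon through an oxygen. In the product `c1ccc(O[CH:6]=[C:4]=[CH:5][CH2:9][CH:8]=[O:1])cc1` the phenoxy group still sits on C6, which is now the end of an allene, and O1 belongs to an aldehyde. Reading one drawing against the other gives the changes. C9-C5 forms and O1-C6 breaks. C8-O1 rises to a double bond, C6-C4 rises to a double bond, C9-C8 drops to a single bond, and the triple bond C4-C5 is drawn double in the allene. At the saddle point the reacting atoms form a ring of six atoms. The saddle point and the minima on both sides were optimised at B3LYP-D3(BJ)/def2-SVP; the other levels are single points on those structures. How high is the barrier, and how far does the number differ from one level to the next? As a convention, energies are given in electronic energy at B3LYP-D3(BJ)/def2-SVP in the gas phase, unless something else is named, and a barrier is counted from the reactant at its lowest located minimum. The shifts come before the barriers, starting with the level that keeps the same exchange-correlation recipe. Set against B3LYP-D3(BJ)/def2-SVP, B3LYP/6-31G(d)//B3LYP-D3(BJ)/def2-SVP moves the barrier, counted from the reactant at its lowest located minimum, by 0.2 kcal/mol, which counts as about the same, both in electronic energy in the gas phase. Next, set against B3LYP-D3(BJ)/def2-SVP, M06-2X/def2-TZVP//B3LYP-D3(BJ)/def2-SVP raises the barrier, counted from the reactant at its lowest located minimum, by 6.9 kcal/mol, both in electronic energy in the gas phase. For the remaining level, set against B3LYP-D3(BJ)/def2-SVP, ωB97X-D/def2-TZVP//B3LYP-D3(BJ)/def2-SVP raises the barrier, counted from the reactant at its lowest located minimum, by 5.7 kcal/mol, both in electronic energy in the gas phase. In the same order of levels, the barrier in electronic energy above the reactant at its lowest located minimum in the gas phase, always with the saddle point and the minima on both sides as optimised at B3LYP-D3(BJ)/def2-SVP, comes to 26.6 kcal/mol at B3LYP-D3(BJ)/def2-SVP, 26.4 kcal/mol at B3LYP/6-31G(d), 33.5 kcal/mol at M06-2X/def2-TZVP and 32.3 kcal/mol at ωB97X-D/def2-TZVP. What does the step release or cost between reactant and product? The geometry's own level yields a -20.8 kcal/mol reaction energy in electronic energy between the separate, relaxed molecules of the two sides at B3LYP-D3(BJ)/def2-SVP in the gas phase. The single points then give a -20.6 kcal/mol reaction energy in electronic energy between the separate, relaxed molecules of the two sides at B3LYP/6-31G(d)//B3LYP-D3(BJ)/def2-SVP in the gas phase. Computed next is a -14.8 kcal/mol reaction energy in electronic energy between the separate, relaxed molecules of the two sides at M06-2X/def2-TZVP//B3LYP-D3(BJ)/def2-SVP in the gas phase. The list closes with a -19.9 kcal/mol reaction energy in electronic energy between the separate, relaxed molecules of the two sides at ωB97X-D/def2-TZVP//B3LYP-D3(BJ)/def2-SVP in the gas phase.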